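A: The forecaster saw the drawn reactant `CCCC(C=O)ON`, the two products `CCC=O` and `C=CON`, and the list of bonds that change. It saw no energy, no optimised geometry and no bond order.

B: Then let us read the drawing ourselves. With labels the step is `C[CH2:4][CH2:2][CH:1](ON)[CH:7]=O>>C[CH2:4][CH:7]=O.NO[CH:1]=[CH2:2]`. What has to happen?

A: C4-C7 forms. C4-C2 breaks, and C7-C1 breaks as well. C1-C2 rises to a double bond. C1 carries the aminooxy group and C7 is the aldehyde carbon. The four labelled carbons close a ring of four atoms at the transition state.

B: How did the forecaster get from there to a barrier?

A: The forecaster reasoned that exchanging sigma bonds through so small a ring should give poor orbital overlap. It reasoned that the migrating carbon would have to be partly bonded to two atoms at once. The oxygen lone pair on C1 was thought to help as C7-C1 lengthens, and the carbonyl carbon was thought to be a reasonable acceptor for the incoming alkyl group. The forecaster judged that this help would not be decisive, since it pictured a plain primary alkyl group with no special ability to bridge. It also expected no strong driving force from the products. The forecaster concluded that the barrier should stay very high.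

B: And the geometry?

A: The forecaster expected the forming C4-C7 and the breaking C7-C1 to be both long and alike in length. It reasoned that making and breaking would each be about midway and that the reaction would be close to thermoneutral, so it expected a central transition state.

B: Now the optimised saddle point. Where does the forming bond stand?

A: The optimised structure has C4-C7 at 1.96 Å at the transition state, on its way to C4-C7 at 1.51 Å at the product end of the path. The blind forecast of 2.15 Å for C4-C7 at the transition state is 0.19 Å longer than the calculated value.

B: And the bond between the aldehyde carbon and C1?

A: It starts as C7-C1 at 1.52 Å at the reactant end of the path, and the saddle point shows C7-C1 at 1.71 Å at the transition state. For this distance, the forecast of 2.05 Å for C7-C1 is 0.34 Å longer than the calculated value.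

B: That leaves the other breaking bond.

A: In the calculation, C4-C2 at the transition state, 2.30 Å, is longer than C7-C1, 1.71 Å.

B: Lengths are one measure. How are bond orders counted here?

A: A word on definitions: the bond orders are of Wiberg's kind, in the IAO basis and the charges are IAO charges, at B3LYP-D3(BJ)/def2-SVP. By that count C4-C2 has covered 72% of the way to its product bond order at the transition state, and C4-C7 has covered 50% of the way to its product bond order. For the remaining bond, C7-C1 has covered 33% of the way to its product bond order.

B: Does the path show separate phases?

A: Along the path the bonds change in one stage, and along the path C4-C2 changes before C7-C1. The saddle point carries a single imaginary frequency of 884i cm-1.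

B: What is the average progress, and what does it say about the position of the saddle point?

A: The three forming and breaking bonds have made 52% of their change in bond order on average at the transition state. On the position, the blind forecast that the transition state would be central holds: this is a central transition state.

B: Then the energies. From where are they counted?

A: The convention is this: barriers are counted from the minimum at the reactant end of the path; unless something else is named they are given in electronic energy, in the gas phase, at M06-2X/def2-TZVP//B3LYP-D3(BJ)/def2-SVP. Between the two ends the calculation finds a 15.1 kcal/mol reaction energy in electronic energy between the minima at the two ends of the path at M06-2X/def2-TZVP//B3LYP-D3(BJ)/def2-SVP in the gas phase. At this level the reaction is more uphill than the forecaster's guess of close to thermoneutral.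

B: How high is the climb at the other levels?

A: The geometry level itself yields a barrier of 91.7 kcal/mol in electronic energy above the minimum at the reactant end of the path at B3LYP-D3(BJ)/def2-SVP in the gas phase. A second single point gives a barrier of 94.3 kcal/mol in electronic energy above the minimum at the reactant end of the path at ωB97M-V/def2-TZVP//B3LYP-D3(BJ)/def2-SVP in the gas phase.

B: And at the level that was asked for?

A: There the step has a barrier of 93.2 kcal/mol in electronic energy above the minimum at the reactant end of the path at M06-2X/def2-TZVP//B3LYP-D3(BJ)/def2-SVP in the gas phase. The blind forecast of 72.0 kcal/mol for the barrier in electronic energy above the minimum at the reactant end of the path at M06-2X/def2-TZVP//B3LYP-D3(BJ)/def2-SVP in the gas phase lies 21.2 kcal/mol under the calculated value.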